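`Clc1ccc([C:2]#[N+:7][S-:6])cc1.COC[C:5]#[CH:1]>>COC[c:5]1[c:2](-c2ccc(Cl)cc2)[n:7][s:6][cH:1]1`

`Clc1ccc([C:2]#[N+:7][S-:6])cc1.C[C:5]#[CH:1]>>C[c:5]1[c:2](-c2ccc(Cl)cc2)[n:7][s:6][cH:1]1`

The two reactions drawn here belong to one class: read from left to right, each is a 1,3-dipolar cycloaddition of a nitrile sulfide to an alkyne.

The single change between the two reactions lies on C5 of the alkyne: the methoxymethyl member carries a methoxymethyl group there, the methyl member a methyl group. The methoxymethyl group is joined to C5 through its methylene carbon, which bears an ether oxygen, and that oxygen bears a terminal methyl group. The nitrile sulfide is the same molecule in both members. Its chain runs from C2 through N7 to S6, with a triple bond C2-N7, a formal positive charge on N7 and a formal negative charge on S6. C2 also bears a phenyl ring with a chlorine in the para position. Each alkyne is terminal: C1 bears a hydrogen, and C5 bears the varied group. In both members two bonds form, C2-C5 and S6-C1, and no bond is drawn as breaking. The triple bonds C2-N7 and C5-C1 of the reactants are ring bonds in the products. The varied group therefore stands directly on an atom that receives a new bond, and C2, the partner in that new bond, bears the chlorophenyl ring. Each product is an isothiazole, a five-membered ring of one sulfur, one nitrogen and three carbons. Its ring atoms run S6, N7, C2, C5, C1 and back to S6. The varied group stays on C5, the chlorophenyl ring on C2 and the hydrogen on C1.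

Every barrier below is an electronic energy at B3LYP-D3(BJ)/def2-SVP; no lower barrier is named where the two lie within 1.0 kcal/mol; either member's barrier starts from the separated molecules; no structure is optimised anew in the solvent model: the geometries are the gas-phase ones.

For the methoxymethyl member the barrier in the gas phase is 6.5 kcal/mol, for the methyl member it is 9.9 kcal/mol: the methoxymethyl member has the lower one, by 3.4 kcal/mol.

In a conductor-like polarizable continuum model of acetonitrile, the methoxymethyl member has a barrier of 9.4 kcal/mol and the methyl member one of 12.3 kcal/mol; the gap is 2.9 kcal/mol, and the lower barrier is the methoxymethyl member's.

With the change of medium the methoxymethyl member's barrier moves by +2.9 kcal/mol and the methyl member's by +2.4 kcal/mol; the methyl member's barrier less the methoxymethyl member's makes a gap of +3.4 kcal/mol before the change and of +2.9 kcal/mol after, a move of 0.5 kcal/mol.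

With 312 pairs of 247 reactions of this class counted, a barrier's move has a median size of 2.4 kcal/mol, a gap's move one of 0.2 kcal/mol, and eight of ten gaps move by no more than 0.6 kcal/mol; of the 99 pairs whose gap is called in the gas phase, the order is kept in the conductor-like model of acetonitrile by 75, turned round by none and too close to call for 24; the count holds this pair too.

Should a further pair of this class come up, the gap in the gas phase stands for the gap in the conductor-like model of acetonitrile, give or take 0.6 kcal/mol in eight cases of ten; the barriers themselves move at least twice as far: 2.4 kcal/mol in the median against 0.2 kcal/mol; none of these numbers says how accurate the continuum model is.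

The gap of this pair moves by 0.5 kcal/mol, which lies within the 0.6 kcal/mol of eight in ten; and the order stands: the lower barrier is the methoxymethyl member's in the gas phase and in the conductor-like model of acetonitrile.

How often such an estimate holds was counted on some computed cases of the class; for further cases it may hold less often.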